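A: The forecaster pictured a ring at once. The structures it saw: `FC(F)(F)[C:4](=[NH:5])[O:1][CH2:9]/[CH:3]=[CH:6]/C1CCCC1>>FC(F)(F)[C:4]([NH:5][C@H:6](C1CCCC1)[CH:3]=[CH2:9])=[O:1]`.

B: What does that drawing amount to?

A: As drawn, from left to right, this step is a [3,3]-sigmatropic rearrangement of an allylic imidate to an amide (the Overman type).

B: Read the atoms for me.

A: C4 carries the trifluoromethyl group, O1 and N5. O1 leads through C9 to C3, and a double bond joins C3 to C6, which bears the cyclopentyl group. As drawn, N5-C6 forms and O1-C9 breaks. C4-O1 rises to a double bond, C9-C3 rises to a double bond, N5-C4 drops to a single bond and C3-C6 drops to a single bond. The ring runs through O1, C4, N5, C6, C3 and C9.

B: What did the forecaster make of the trifluoromethyl group?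

A: The forecaster reasoned that this group would pull electron density from the imidate unit. It reasoned that the departing O1-C9 bond would become more polar. The forecaster pictured a transition state with some character of an ion pair.

B: And the cyclopentyl group?

A: The forecaster argued that this alkyl donor would support positive character on C6. It judged that both effects would loosen the transition state.

B: Which lengths came of that?

A: The forecaster expected O1-C9 to be stretched well beyond a normal single bond. It expected N5-C6 to stay long and to exceed O1-C9 somewhat because a neutral nitrogen would be attacking a substituted carbon.

B: And the height of the barrier?

A: The forecaster thought the change from imidate to amide would lower the barrier against an all-carbon case. It reasoned that the polarization and the stability of the amide product should hold the barrier down.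

B: Where on the path did it place the saddle point?

A: It expected a transition state essentially central between reactant and product.

B: Now the calculation. What stands at the saddle point?

A: The optimised structure has a single imaginary frequency of 369i cm-1. Its ring of six atoms has the chair form.

B: Take the bond that forms.

A: For this bond the calculation has N5-C6 measuring 1.48 Å at the product end of the path and N5-C6 measuring 2.26 Å at the transition state. The forecast of 2.20 Å for N5-C6 came out 0.06 Å too short, which counts as a hit.

B: And the bond that breaks?

A: The computed path has O1-C9 measuring 1.45 Å at the reactant end of the path and then O1-C9 measuring 2.03 Å at the transition state. The forecast of 2.05 Å for O1-C9 came out 0.02 Å too long, which counts as a hit.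

B: Energies next. How do the two ends compare?

A: For the energies, unless something else is named, an energy here is an electronic energy at ωB97M-V/def2-TZVP on geometries from B3LYP-D3(BJ)/def2-SVP in the gas phase and a barrier is counted from the reactant at its lowest located minimum. Between the two ends stands a -16.0 kcal/mol reaction energy at ωB97M-V/def2-TZVP//B3LYP-D3(BJ)/def2-SVP in the gas phase, in electronic energy, between the reactant and the product, each at its lowest located minimum.

B: And the climb?

A: The path carries a 34.1 kcal/mol barrier at ωB97M-V/def2-TZVP//B3LYP-D3(BJ)/def2-SVP in the gas phase, in electronic energy, above the reactant at its lowest located minimum. The blind forecast of 27.0 kcal/mol for the barrier in electronic energy above the reactant at its lowest located minimum at ωB97M-V/def2-TZVP//B3LYP-D3(BJ)/def2-SVP in the gas phase came out 7.1 kcal/mol too low.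

B: How far has each bond come at the saddle point?

A: As for the scheme, the bond orders are of Wiberg's kind, in the IAO basis and the charges are IAO charges, at B3LYP-D3(BJ)/def2-SVP. The saddle point has N5-C6 with a bond order of 0.27 at the transition state and O1-C9 with a bond order of 0.33. N5-C6 has covered 28% of the way to its product bond order, and O1-C9 has covered 63% of the way to its product bond order.

B: And the bonds around them?

A: The same structure has C4-O1 with a bond order of 1.40 and C9-C3 with a bond order of 1.46. Beside them stand N5-C4 with a bond order of 1.55 and C3-C6 with a bond order of 1.46.

B: Which of the two drawn bonds moves first?

A: Along the path O1-C9 changes before N5-C6, and O1-C9 is further along than N5-C6 at the transition state. In the motion across the saddle point, N5-C6 makes up 44% of the stretching of the two forming and breaking bonds in the imaginary mode, and O1-C9 makes up 56% of the stretching of the two forming and breaking bonds in the imaginary mode.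

B: Does the path pause anywhere?

A: The path has a single stage. The calculation assigns a synchronicity of 0.62 at the transition state.

B: Where does that leave the saddle point between reactant and product?

A: On average the two forming and breaking bonds stand at 45% of their change in bond order at the transition state. The blind forecast that the transition state would be central holds: the transition state is central.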